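`C[N+:7](C)([CH2:8][CH3:1])[CH-:6][c:5]1cccnc1`

I start at N7. It carries a positive charge, two methyl groups, the ethyl group that begins at C8, and C6. C6 carries the negative charge, one hydrogen and the pyridine ring through C5. So the negative carbon sits right beside the positive nitrogen. C1 is the terminal carbon of the ethyl group, and H1 is one of its hydrogens. Now I write out the whole change: `C[N+:7](C)([CH2:8][CH3:1])[CH-:6][c:5]1cccnc1>>[CH2:1]=[CH2:8].C[N:7](C)[CH2:6][c:5]1cccnc1`.

I read off the bonds one by one. H1-C6 forms. H1-C1 breaks. C8-N7 breaks. C1-C8 rises to a double bond. The step drawn here, read from left to right, is an alpha',beta elimination of a free ammonium ylide over five centres, the ylide carbon taking the beta hydrogen, giving an alkene and a tertiary amine.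

Three things stay open for me. How high is the saddle point of this step? How does that number move when I change the kind of energy? From where do I count it?

I settle my terms now: the level is ωB97M-V/def2-TZVP//B3LYP-D3(BJ)/def2-SVP in the gas phase and the energies are given in electronic energy, unless something else is named; a barrier is counted from the reactant at its lowest located minimum. The saddle point stands at an 18.9 kcal/mol barrier in electronic energy above the reactant at its lowest located minimum at ωB97M-V/def2-TZVP//B3LYP-D3(BJ)/def2-SVP in the gas phase.

I take the kinds of energy one at a time. With zero-point energy included, the step needs a 15.4 kcal/mol barrier in electronic energy with zero-point energy above the reactant at its lowest located minimum at ωB97M-V/def2-TZVP//B3LYP-D3(BJ)/def2-SVP in the gas phase. I check the same move on the geometry level. Going from electronic energy to electronic energy with zero-point energy at B3LYP-D3(BJ)/def2-SVP in the gas phase lowers the barrier, counted from the reactant at its lowest located minimum, by 3.5 kcal/mol.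

Now enthalpy. The step needs a 15.3 kcal/mol barrier in enthalpy above the reactant at its lowest located minimum at ωB97M-V/def2-TZVP//B3LYP-D3(BJ)/def2-SVP in the gas phase.

Next I get a 15.7 kcal/mol barrier in free energy (harmonic, 1 atm) above the reactant at its lowest located minimum at ωB97M-V/def2-TZVP//B3LYP-D3(BJ)/def2-SVP in the gas phase.

Then I treat the soft vibrations differently. The treatment after Grimme places each vibration's entropy between that of a harmonic oscillator and that of a free rotor, closer to the rotor the softer the vibration, and it leaves zero-point energy and enthalpy harmonic. With this treatment I get a 15.5 kcal/mol barrier in free energy (low modes after Grimme, 1 atm) above the reactant at its lowest located minimum at ωB97M-V/def2-TZVP//B3LYP-D3(BJ)/def2-SVP in the gas phase.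

The standard state comes at the end of this list. The harmonic treatment gives a 15.7 kcal/mol barrier in free energy (harmonic, 1 M) above the reactant at its lowest located minimum at ωB97M-V/def2-TZVP//B3LYP-D3(BJ)/def2-SVP in the gas phase. The Grimme treatment gives a 15.5 kcal/mol barrier in free energy (low modes after Grimme, 1 M) above the reactant at its lowest located minimum at ωB97M-V/def2-TZVP//B3LYP-D3(BJ)/def2-SVP in the gas phase.

Now I turn to the zero. One molecule stands left of the arrow, so the reactant is one species. The path has a starting point of its own, and the climb from there is an 18.9 kcal/mol barrier in electronic energy above the minimum at the reactant end of the path at ωB97M-V/def2-TZVP//B3LYP-D3(BJ)/def2-SVP in the gas phase.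

Where does the step lead? The step has a -31.1 kcal/mol reaction energy in electronic energy between the minima at the two ends of the path at ωB97M-V/def2-TZVP//B3LYP-D3(BJ)/def2-SVP in the gas phase. It shows a -29.4 kcal/mol reaction energy in electronic energy between the minima at the two ends of the path at B3LYP-D3(BJ)/def2-SVP in the gas phase.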